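A: The step is `COC(OC)[C@@:3]1(C)[CH:8]=[CH:1][CH2:4]1>>COC(OC)/[C:3](C)=[CH:8]\[CH:1]=[CH2:4]`. C3-C4 breaks, C3-C8 rises to a double bond, C1-C4 rises to a double bond, and C8-C1 drops to a single bond.

B: Does any bond form between atoms that were apart?

A: None does. Every pair on that list is already joined in the reactant, `COC(OC)[C@@:3]1(C)[CH:8]=[CH:1][CH2:4]1`. C3-C4 is the one bond lost, and the other three pairs stay joined and change order.

B: Take me through the reactant atom by atom.

A: It holds a ring of four carbons. C3 carries a methyl group and a dimethoxymethyl group, and its ring neighbours are C8 and C4. C8 and C1 hold the ring's double bond, each with one hydrogen. C4 is the methylene carbon, joined to C1 and C3.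

B: Is C3 a stereocentre as drawn?

A: Yes, it bears four different groups. In the product, `C=C/C=C(/C)C(OC)OC`, it is a doubly bonded carbon and the stereocentre is gone.

B: What does the open chain look like?

A: Four carbons stand in a row: C3, C8, C1, C4. The double bonds lie at the two ends of that row, with a single bond between them. C4 is a terminal methylene group, and C3 keeps both its substituents.

B: Does the dimethoxymethyl group take part in the drawn change?

A: None of its bonds is on the list. Its two oxygens keep their neighbours, and so does the methyl group on C3.

B: What is left to ask of this ring opening?

A: How high its barrier stands.

B: Energies are electronic, at B3LYP-D3(BJ)/def2-SVP; the barrier is counted from the minimum at the reactant end of the path; each number in a solvent rests on single points at the gas-phase geometries and is set against the gas phase; 0.5 kcal/mol or less counts as about the same.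

A: The calculation finds a barrier of 32.9 kcal/mol in the gas phase.

B: With the conductor-like model, acetonitrile raises the barrier by 0.3 kcal/mol; toluene raises it by 0.1 kcal/mol: both count as about the same as in the gas phase.

A: With SMD, acetonitrile raises the barrier by 0.8 kcal/mol; toluene raises it by 0.6 kcal/mol.

B: The conductor-like model and SMD lie within 0.5 kcal/mol of each other in the barrier, for each solvent.

A: Charges are IAO charges.

B: The labelled atoms are the ring carbons as drawn, with C3 bearing the methyl and dimethoxymethyl groups, C8 and C1 joined by the double bond and C4 the methylene carbon; C3-C4 breaks, C3-C8 and C1-C4 rise to double bonds, and C8-C1 drops to a single bond.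

A: Signs aside, the labelled atoms bear about as much charge at the transition state as at the reactant end of the path: within 0.10 e.

B: Take the 8,461 steps computed alike whose labelled atoms bear about as much charge, signs aside, at the transition state, within 0.10 e: in every 100 of them acetonitrile in the conductor-like model lowers the barrier in 54, leaves it about the same in 33 and raises it in 13; this step is among the 33 with about the same barrier; in SMD acetonitrile raises this step's barrier.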